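`CC[C:3]#[N+:6][CH2-:7].COc1ccc([C:1]#[CH:5])cc1>>CC[C:3]1=[N:6][CH2:7][CH:5]=[C:1]1c1ccc(OC)cc1`

`CC[C:3]#[N+:6][CH2-:7].C[Si](C)(C)[C:1]#[CH:5]>>CC[C:3]1=[N:6][CH2:7][CH:5]=[C:1]1[Si](C)(C)C`

The pair shown is made of two reactions of a single class: from left to right as drawn, a 1,3-dipolar cycloaddition of a nitrile ylide to an alkyne each time.

Same nitrile ylide on the left of both drawings, and the same labelled atoms take part in both. On the left-hand side of the 4-methoxyphenyl member and of the trimethylsilyl member stand two separate molecules. One is that ylide: an ethyl group on C3, a carbon-nitrogen triple bond, a positive charge on N6 and a negative charge on the methylene carbon C7. The other is a terminal alkyne, with one hydrogen on C5 and the varied group on C1.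

On the right-hand side, each member is one neutral molecule built around a five-membered ring of four carbons and one nitrogen. Two new bonds make that ring: C3-C1 forms, and C7-C5 forms. C1-C5 is triple on the left and double on the right. The carbon-nitrogen triple bond of the ylide is a double bond in the ring. Both formal charges are gone.

The one group changed is the substituent on C1. In the 4-methoxyphenyl member it is bonded through a benzene ring carbon; in the trimethylsilyl member it is bonded through silicon. On the left it sits on the alkyne carbon C1, and on the right on the ring carbon C1, so on each side it stands directly on an atom whose bonds change. The methoxy group of the 4-methoxyphenyl member stands further off, on the benzene ring position opposite the bond to C1.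

Two reaction energies within 1.0 kcal/mol of each other are too close to call; otherwise the more negative one is named as the lower; the same structures, those optimised at B3LYP-D3(BJ)/def2-SVP, are used at both levels; for both members the reaction energy is taken between the separate, relaxed molecules of the two sides, right-hand side less left-hand side; only the level changes; the reaction energies stay electronic and in the gas phase.

The reaction energies at B3LYP-D3(BJ)/def2-SVP are -91.7 kcal/mol (the 4-methoxyphenyl member) and -87.9 kcal/mol (the trimethylsilyl member); the difference comes to 3.8 kcal/mol, and the lower value belongs to the 4-methoxyphenyl member.

At B3LYP-D3(BJ)/def2-TZVP the 4-methoxyphenyl member shows a reaction energy of -86.0 kcal/mol, the trimethylsilyl member one of -81.5 kcal/mol; the two differ by 4.5 kcal/mol, with the 4-methoxyphenyl member the lower.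

The trimethylsilyl member's reaction energy less the 4-methoxyphenyl member's equals the energy of an exchange on paper, in which the trimethylsilyl member's reaction runs forwards and the 4-methoxyphenyl member's backwards.

From B3LYP-D3(BJ)/def2-SVP to B3LYP-D3(BJ)/def2-TZVP, +5.7 kcal/mol is the shift of the 4-methoxyphenyl member's reaction energy and +6.4 kcal/mol that of the trimethylsilyl member's: the difference goes from +3.8 kcal/mol to +4.5 kcal/mol, a change of 0.7 kcal/mol.

In this class, where 175 pairs of 187 reactions are counted, this change of level shifts a reaction energy by 5.7 kcal/mol and the difference within a pair by 0.3 kcal/mol, median sizes; in eight pairs out of ten the difference changes by at most 0.6 kcal/mol; ranking is possible at B3LYP-D3(BJ)/def2-SVP for 99 pairs: at B3LYP-D3(BJ)/def2-TZVP the ranking comes out the same in 85, opposite in none, too close to call in 14; this pair is part of that count.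

If the pair is a new one of this class, the difference at B3LYP-D3(BJ)/def2-SVP serves as the estimate at B3LYP-D3(BJ)/def2-TZVP, to within 0.6 kcal/mol eight times out of ten; of the 99 ranked pairs the ranking survives in 85; single reaction energies are shifted at least twice as much, 5.7 kcal/mol against 0.3 kcal/mol in the median; agreement between the two settings is counted; the accuracy of either level is a separate matter.

This pair's own difference changes by 0.7 kcal/mol between the two settings, outside the rule's 0.6 kcal/mol; the ranking is the same both times: the 4-methoxyphenyl member lies lower at B3LYP-D3(BJ)/def2-SVP and at B3LYP-D3(BJ)/def2-TZVP.

How often such an estimate holds was counted on some computed cases of the class; for further cases it may hold less often.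

The reaction energies are better taken from ωB97M-V/def2-TZVP, which on the same geometries gives -95.5 kcal/mol for the 4-methoxyphenyl member and -89.9 kcal/mol for the trimethylsilyl member.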